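`[CH2:3]=[N+:8]=[N-:1].C[C:2]#[C:5]c1ccccc1Cl`

We begin at the reactant end of the path, with the two molecules drawn side by side on the board and every bond as the drawing has it. On the left is the diazo compound: a methylene carbon, C3, is double-bonded to N8, and N8 is double-bonded to the terminal nitrogen, N1. N8 carries a formal positive charge and N1 a formal negative one. On the right is the alkyne: C2 carries a methyl group, C5 carries a benzene ring with a chlorine on the ring carbon next to the point of attachment, and C2 and C5 share a triple bond. The whole step as drawn is `[CH2:3]=[N+:8]=[N-:1].C[C:2]#[C:5]c1ccccc1Cl>>C[C:2]1=[C:5](c2ccccc2Cl)[N:1]=[N:8][CH2:3]1`.

As drawn, from left to right, this step is a 1,3-dipolar cycloaddition of a diazo compound to an alkyne.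

Let us read the right-hand side of the drawing atom by atom. Two bonds form, C3-C2 and N1-C5. C3-N8 drops to a single bond. C2-C5, triple on the left, is double on the right. N8-N1 is drawn double on both sides, and the formal charges on N8 and N1 are gone. The product as drawn holds a ring of five atoms, with the methyl group still on C2 and the chlorinated ring still on C5.

Two conventions go on the board now. For the bonds, by bond order is meant the Wiberg bond order in the IAO basis, by charge the IAO charge. For the energies, unless something else is named, an energy here is an electronic energy at B3LYP-D3(BJ)/def2-SVP in the gas phase and a barrier is counted from the complex of the two partners.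

We put our eyes on two pairs of atoms, C3 with C2 and N1 with C5.

4% into the stretch of the path in which the bonds change, the electronic energy at B3LYP-D3(BJ)/def2-SVP in the gas phase stands at 13.4 kcal/mol above the complex of the two partners; C3-C2 is 2.54 Å long (bond order 0.08), N1-C5 is 2.68 Å long (0.05).

C3 is the methylene end of the diazo compound, and N1 is its nitrogen end. Where on this path does the transition state lie? 28% of the stretch of the path in which the bonds change lies before the transition state. And how high is it? The calculation gives a 20.0 kcal/mol barrier at B3LYP-D3(BJ)/def2-SVP in the gas phase, in electronic energy, above the complex of the two partners. Beside it stands a 21.9 kcal/mol barrier at ωB97M-V/def2-TZVP//B3LYP-D3(BJ)/def2-SVP in the gas phase, in electronic energy, above the complex of the two partners.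

Now the two ends of the alkyne: C2 is taken by C3, and C5 by N1. Do C3-C2 and N1-C5 change together or one after the other? Along the path C3-C2 changes before N1-C5. Each bond has its own marker on the path: C3-C2 is half changed at 37% of the stretch of the path in which the bonds change, and N1-C5 is half changed at 60% of that stretch. Along the path the bonds change in one stage.

We come back to C3-C2 and N1-C5 once more, on the product side of the transition state.

74% into the stretch of the path in which the bonds change, the electronic energy at B3LYP-D3(BJ)/def2-SVP in the gas phase stands at 12.5 kcal/mol below the complex of the two partners; C3-C2 is 1.56 Å long (bond order 0.95), N1-C5 is 1.97 Å long (0.68).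

From the point at 74% of that stretch the energy has 32.0 kcal/mol yet to fall to the minimum at the product end of the path. The step comes out with a -44.5 kcal/mol reaction energy at B3LYP-D3(BJ)/def2-SVP in the gas phase, in electronic energy, between the minima at the two ends of the path.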